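`C=CC[N:4]=[N+:9]=[N-:2].N#C[C:7](C#N)=[CH2:1]`

Which bonds change when this azide meets this alkene, and how does the path run from one end to the other?

Let us go slowly, and begin with the ring of five reacting atoms, N4, N9, N2, C1 and C7, in the reaction as drawn: `C=CC[N:4]=[N+:9]=[N-:2].N#C[C:7](C#N)=[CH2:1]>>C=CC[N:4]1[N:9]=[N:2][CH2:1][C:7]1(C#N)C#N`. The step drawn here, read from left to right, is a 1,3-dipolar cycloaddition of an azide to an alkene.

Read the left side atom by atom. In the azide, N4 carries the chain with the terminal double bond, and it is joined to N9, which is joined to N2. N9 bears the formal plus charge, N2 the formal minus charge. In the alkene, C7 carries both cyano groups and is double-bonded to C1, a methylene end.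

Now read the right side. N4 is bonded to C7 and N2 is bonded to C1, so a ring closes through N4, N9, N2, C1 and C7. Two bonds form, N4-C7 and N2-C1. C7-C1 drops to a single bond, and N4-N9 drops to a single bond as well. N9 and N2 stay joined in the ring and share a double bond on the right. Keep your eye on C7 and C1 for a moment: they are the two carbons of the alkene, and each ends up bonded to a nitrogen. The chain on N4 and both cyano groups on C7 are drawn alike on both sides.

We will follow these atoms from the reactant end of the path to the product end, and two conventions come with the numbers. Here the level is B3LYP-D3(BJ)/def2-SVP in the gas phase, energies are told in electronic energy and a barrier is measured from the complex of the two partners, save where something else is named. The bond orders are of Wiberg's kind, in the IAO basis and the charges are IAO charges.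

Watch N4-C7 and N2-C1 on the climb: 23% into the stretch of the path in which the bonds change, the electronic energy at B3LYP-D3(BJ)/def2-SVP in the gas phase stands at 12.0 kcal/mol above the complex of the two partners; N4-C7 is 2.43 Å long (bond order 0.09), N2-C1 is 2.26 Å long (0.18).

Where does the transition state lie? The transition state is reached at 48% of the stretch of the path in which the bonds change.

And by the bond orders of N4-C7 and N2-C1, how far along does it stand? The two forming bonds have made 39% of their change in bond order at the transition state, on average: by that measure (under 40% early, over 60% late) it is early; where it lies on the way, in per cent of the stretch, is another measure.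

How high does it stand? The climb to it comes out as a barrier of 18.0 kcal/mol at B3LYP-D3(BJ)/def2-SVP in the gas phase, in electronic energy, above the complex of the two partners. Beside that figure stands a barrier of 22.8 kcal/mol at ωB97M-V/def2-TZVP//B3LYP-D3(BJ)/def2-SVP in the gas phase, in electronic energy, above the complex of the two partners. The path runs in one stage.

Look again at N4-C7 and N2-C1, the two bonds that close the ring: 51% into the stretch of the path in which the bonds change, the electronic energy at B3LYP-D3(BJ)/def2-SVP in the gas phase stands at 17.8 kcal/mol above the complex of the two partners; N4-C7 is 2.20 Å long (bond order 0.30), N2-C1 is 1.86 Å long (0.56).

From the point at 51% of that stretch the energy has 30.3 kcal/mol yet to fall to the minimum at the product end of the path. The step as drawn has a reaction energy of -12.5 kcal/mol at B3LYP-D3(BJ)/def2-SVP in the gas phase, in electronic energy, between the minima at the two ends of the path.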